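Let us begin with the bonds that change, read off the structures: `C[C:8]1([CH3:1])C/[C:5]1=[C:6](\O)[NH2:3]>>[H]/[N:3]=[C:6](\O)[C:5]1=[C:8](C)C1.[CH4:1]`. As drawn, we have a three-membered carbon ring with two methyl groups on one ring carbon and, on the neighbouring ring carbon, a double bond out to a carbon that bears a hydroxyl and an amino group. C1-H3 forms, N3-H3 breaks, C8-C1 breaks, and methane leaves a cyclopropene that carries a hydroxy imine group. In the calculation, where the path ends, the product molecules lie side by side in one complex.

Bond by bond, the Wiberg order (IAO basis, at B3LYP-D3(BJ)/def2-SVP) at the reactant end of the path, then at the transition state, then at the product end: C1-H3 0.00, 0.39, 0.96; N3-H3 0.91, 0.51, 0.02; C8-C1 1.00, 0.35, 0.00; C6-N3 1.09, 1.44, 1.79; C6-C5 1.70, 1.26, 1.03; C8-C5 0.97, 1.40, 1.79.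

C8-C1 ties one of the two methyl groups to the ring carbon, and C1-H3 joins that methyl carbon to a hydrogen of the amino group; at the transition state C8-C1, which breaks, has gone through 66% of its change in bond order, the most among the bonds that form or break, and C1-H3, which forms, through 41%, the least. N3-H3 is one of the two bonds from the amino nitrogen to hydrogen, and H3 sits between that nitrogen and the methyl carbon in the six-membered ring of reacting atoms. In the mode that belongs to the single imaginary frequency of 1470i cm-1 at the transition state, C1-H3 and N3-H3 have the largest shares of the stretching of the three forming and breaking bonds: 52% and 48%.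

Again reactant end, transition state, product end of the path: the named atoms' IAO charges, at B3LYP-D3(BJ)/def2-SVP, in e: H3 0.26, 0.23, 0.15; N3 -0.53, -0.46, -0.49; C6 0.29, 0.36, 0.34; C5 -0.15, -0.16, -0.04; C8 0.04, 0.11, 0.07; C1 -0.38, -0.61, -0.54.

C1 is the carbon of the departing methyl group, with three hydrogens of its own, bonded to the ring on one side of the arrow and to H3 on the other; among the named atoms C1 has become more negative by 0.23 e on the way to the transition state, more than any other. Summed without regard to sign, the charge on the named atoms is larger at the transition state than at either end of the path. Added up over the changing bonds that end at one atom, the Wiberg orders at the reactant end of the path, at the transition state and at the product end come to: C1 (C1-H3 and C8-C1): 1.00, 0.74, 0.96, lowest at the transition state.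

For the passage of the methyl group from ring carbon C8 to hydrogen H3, we arrive at a barrier of 82.0 kcal/mol in electronic energy above the minimum at the reactant end of the path at ωB97M-V/def2-TZVP//B3LYP-D3(BJ)/def2-SVP in the gas phase.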